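What would strike a forecaster on a first look at these two structures? I write the step down before anything else: `O=c1o[c:4](C(F)(F)F)[cH:3][cH:8][cH:9]1.CO[C:6]#[CH:1]>>CO[C:6]1=[CH:1][C@@H:9]2C(=O)O[C@@:4]1(C(F)(F)F)[CH:3]=[CH:8]2`. As drawn, from left to right, this step is a Diels-Alder reaction of a 2-pyrone with an alkyne. Partner A is `O=c1[cH:9][cH:8][cH:3][c:4](C(F)(F)F)o1`, which bears C3, C4, C8 and C9, and partner B is `[CH:1]#[C:6]OC`, which bears C1 and C6.

I read the drawing next. The ring of partner A has six atoms: the ring oxygen, the carbonyl carbon, then C9, C8, C3 and C4. C9 stands next to the carbonyl carbon. C4 stands next to the ring oxygen and bears the trifluoromethyl group. Partner B has two carbons joined by a triple bond. C6 bears the methoxy group and C1 bears a hydrogen. Two bonds form, C9-C1 and C4-C6. I see no bond that breaks. I commit to that reading and move on.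

Now I take the forecaster's side, with the structures alone. The forecaster pictured the ring as the four-carbon part and the alkyne as the two-carbon part. The forecaster reasoned that the carbonyl would pull density from C9. It reasoned that the trifluoromethyl group would deepen the deficit at C4. The forecaster expected the methoxy group to push density onto C1 and to leave C6 as the positive end. It concluded that C1 should attack C9, which it mistook for the most electrophilic carbon of the ring; the electrophilic sites are in fact C4, C8 and the carbonyl carbon. The forecaster expected C9-C1 to run well ahead at the saddle point. It expected C4-C6 to trail, since on that view of C9 the charges should favour the other bond and since the groups at C4 and C6 should make that approach reluctant. The forecaster concluded that one bond well ahead of the other should put the transition state at a central position on the path. Then the cost. The forecaster reasoned that the pyrone would have to give up its delocalisation and the alkyne its linearity. It reasoned that the lost translational and rotational freedom of two separate molecules should add a penalty in free energy. It judged that the push-pull matching should lower the barrier relative to an unactivated case. The forecaster then guessed one figure for the barrier from these terms.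

I turn to the calculation and to the saddle point itself. It carries a single imaginary frequency of 509i cm-1. The path runs in one stage.

I settle the distances one at a time. I take the bond at C9. The optimised structure has C9-C1 measuring 2.26 Å at the transition state. The forecast of 2.05 Å for C9-C1 came out 0.21 Å too short.

Now the bond at C4. The computed geometry shows C4-C6 measuring 2.25 Å. The forecast of 2.72 Å for C4-C6 came out 0.47 Å too long.

I want the end point for scale. The path closes on C9-C1 measuring 1.53 Å at the product end of the path and C4-C6 measuring 1.53 Å.

Lengths leave one thing open: how far each bond has come. Bond orders are Wiberg bond orders in the IAO basis and charges are IAO charges, at B3LYP-D3(BJ)/def2-SVP. The two new bonds stand at a bond order of 0.31 for C9-C1 at the transition state and a bond order of 0.30 for C4-C6. In the ring I read a bond order of 1.43 for C8-C3, a bond order of 1.42 for C9-C8 and a bond order of 1.38 for C3-C4. The old triple bond stands at a bond order of 2.34 for C1-C6. The two forming bonds have made 31% of their change in bond order on average. The blind forecast that the transition state would be central does not hold: the transition state is early.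

I check the two new bonds against each other. At the transition state, C9-C1 and C4-C6 are about equally far along, with a synchronicity of 1.00 at the transition state. One more check, on the motion itself. C9-C1 makes up 47% of the stretching of the two forming bonds in the imaginary mode, and C4-C6 makes up 53% of the stretching of the two forming bonds in the imaginary mode.

Now the energy. Unless something else is named, an energy here is a free energy (harmonic, 1 atm) at ωB97M-V/def2-TZVP on geometries from B3LYP-D3(BJ)/def2-SVP in the gas phase, and a barrier is counted from the separated molecules.

Which pair of orbitals sits closest? I take the occupied levels. The calculation has the HOMO of partner A at -7.3 eV at B3LYP-D3(BJ)/def2-SVP and the HOMO of partner B at -6.6 eV at B3LYP-D3(BJ)/def2-SVP. The empty levels are the LUMO of partner A at -2.5 eV at B3LYP-D3(BJ)/def2-SVP and the LUMO of partner B at 1.3 eV at B3LYP-D3(BJ)/def2-SVP. The gap from the HOMO of partner B to the LUMO of partner A at B3LYP-D3(BJ)/def2-SVP, 4.1 eV, is smaller than the gap from the HOMO of partner A to the LUMO of partner B at B3LYP-D3(BJ)/def2-SVP, 8.6 eV.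

Next, what the two partners pay to reach the saddle point. Partner A needs 18.9 kcal/mol of electronic energy to distort partner A into its transition-state shape at B3LYP-D3(BJ)/def2-SVP in the gas phase. Partner B needs 14.3 kcal/mol of electronic energy to distort partner B into its transition-state shape at B3LYP-D3(BJ)/def2-SVP in the gas phase. Against that stands an electronic interaction energy of -15.3 kcal/mol between the two distorted partners at the transition state at B3LYP-D3(BJ)/def2-SVP in the gas phase.

I close the account with the heights. The whole step comes with a reaction energy of -31.1 kcal/mol in free energy (harmonic, 1 atm) between the separate, relaxed molecules of the two sides at ωB97M-V/def2-TZVP//B3LYP-D3(BJ)/def2-SVP in the gas phase. The optimised geometry sits at a barrier in electronic energy above the separated molecules at B3LYP-D3(BJ)/def2-SVP in the gas phase that comes to 18.0 kcal/mol. The height I came for is a barrier in free energy (harmonic, 1 atm) above the separated molecules at ωB97M-V/def2-TZVP//B3LYP-D3(BJ)/def2-SVP in the gas phase that comes to 36.0 kcal/mol. The blind forecast of 29.0 kcal/mol for the barrier in free energy (harmonic, 1 atm) above the separated molecules at ωB97M-V/def2-TZVP//B3LYP-D3(BJ)/def2-SVP in the gas phase came out 7.0 kcal/mol too low.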